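`C[Si](C)(C)C[C@@H:9]1[CH2:4][CH:1]=[N:7]1`

The drawn reactant holds a four-membered ring with one nitrogen atom in it. C9 carries one hydrogen and a trimethylsilylmethyl group, which places the silicon atom one carbon away from C9. C4 is a methylene group between C9 and C1. C1 carries one hydrogen and is double-bonded to N7, and N7 closes the ring through its single bond to C9.

The step as drawn is `C[Si](C)(C)C[C@@H:9]1[CH2:4][CH:1]=[N:7]1>>C[Si](C)(C)C/[CH:9]=[N:7]\[CH:1]=[CH2:4]`.

As drawn, from left to right, this step is a four-electron ring opening of a 1-azetine.

Which bonds change? The drawn ends settle this. C4-C9 breaks. C4-C1 rises to a double bond, N7-C9 rises to a double bond, and C1-N7 drops to a single bond. On the right, C1 and C4 form a vinyl group on N7, while C9 still bears the trimethylsilylmethyl group.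

How high is the saddle point between these two ends? Energies are given in electronic energy at ωB97M-V/def2-TZVP//B3LYP-D3(BJ)/def2-SVP in the gas phase, unless something else is named, and a barrier is counted from the reactant at its lowest located minimum. The climb from the ring comes out as a barrier of 40.9 kcal/mol in electronic energy above the reactant at its lowest located minimum at ωB97M-V/def2-TZVP//B3LYP-D3(BJ)/def2-SVP in the gas phase.

What happens to that number once the vibrations enter? The zero-point energy is the first term to bring in, and the calculation then finds a barrier of 39.1 kcal/mol in electronic energy with zero-point energy above the reactant at its lowest located minimum at ωB97M-V/def2-TZVP//B3LYP-D3(BJ)/def2-SVP in the gas phase.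

Does enthalpy give another value? Its entry is a barrier of 39.1 kcal/mol in enthalpy above the reactant at its lowest located minimum at ωB97M-V/def2-TZVP//B3LYP-D3(BJ)/def2-SVP in the gas phase.

And free energy? With every vibration treated as harmonic, the saddle point stands at a barrier of 38.9 kcal/mol in free energy (harmonic, 1 atm) above the reactant at its lowest located minimum at ωB97M-V/def2-TZVP//B3LYP-D3(BJ)/def2-SVP in the gas phase.

How do the soft vibrations enter? The treatment of low modes after Grimme gives each vibration an entropy between that of a harmonic oscillator and that of a free rotor, closer to the rotor the softer the vibration, while zero-point energy and enthalpy stay harmonic. Free energy treated this way comes to a barrier of 39.0 kcal/mol in free energy (low modes after Grimme, 1 atm) above the reactant at its lowest located minimum at ωB97M-V/def2-TZVP//B3LYP-D3(BJ)/def2-SVP in the gas phase.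

What does the standard state do to these two free energies? The harmonic treatment at the other standard state gives a barrier of 38.9 kcal/mol in free energy (harmonic, 1 M) above the reactant at its lowest located minimum at ωB97M-V/def2-TZVP//B3LYP-D3(BJ)/def2-SVP in the gas phase. The treatment after Grimme at that standard state gives a barrier of 39.0 kcal/mol in free energy (low modes after Grimme, 1 M) above the reactant at its lowest located minimum at ωB97M-V/def2-TZVP//B3LYP-D3(BJ)/def2-SVP in the gas phase.

Where does the step lead once the saddle point is passed?

The step shows a -8.3 kcal/mol reaction energy in electronic energy between the minima at the two ends of the path at B3LYP-D3(BJ)/def2-SVP in the gas phase.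

The step has a -4.5 kcal/mol reaction energy in electronic energy between the minima at the two ends of the path at ωB97M-V/def2-TZVP//B3LYP-D3(BJ)/def2-SVP in the gas phase.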